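Both paths start from the same two molecules, `[CH:6]#[N+:1][NH-:8]` and `CC(C)[C:3](C)=[CH2:9]`, and both end in a ring of five atoms. One molecule supplies the chain C6, N1, N8, with a carbon at one end and a nitrogen at the other. The other supplies the double bond C3-C9, where C9 is a methylene end and C3 carries a methyl group and an isopropyl group. Each end of the chain must bond to one end of the double bond, which makes two new bonds on either path. In the drawn products, C3-C9 drops to a single bond and C6-N1 drops to a double bond, while C6 and N8 each keep their hydrogen.

The fork lies in which end meets which. On the substituted carbon at carbon path, C6-C3 and N8-C9 form, giving `CC(C)[C@:3]1(C)[CH:6]=[N:1][NH:8][CH2:9]1`, in which C3 is bonded to C6 and C9. On the substituted carbon at nitrogen path, C6-C9 and N8-C3 form, giving `CC(C)[C@@:3]1(C)[CH2:9][CH:6]=[N:1][NH:8]1`, in which C3 is bonded to N8 and C9. The two rings hold the same atoms in a different sequence. How long are the forming bonds at each transition state, and how far have they come? How high is each barrier above the separated molecules? How do the two products compare in energy?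

On either path the reacting atoms form a ring of five atoms at the transition state. Along the path that makes C6-C3, the optimised structure has 2.30 Å for C6-C3 and 2.40 Å for N8-C9 at the transition state of the substituted carbon at carbon path. The bond orders are of Wiberg's kind, in the IAO basis, at B3LYP-D3(BJ)/def2-SVP; on that measure, the two forming bonds have made 26% of their change in bond order on average at the transition state of the substituted carbon at carbon path. Along the path that makes C6-C9, the optimised structure has 2.25 Å for C6-C9 and 2.55 Å for N8-C3 at the transition state of the substituted carbon at nitrogen path. Here, the two forming bonds have made 23% of their change in bond order on average.

What barriers belong to these two saddle points? In what comes next, energies are given in electronic energy at ωB97M-V/def2-TZVP//B3LYP-D3(BJ)/def2-SVP in the gas phase, unless something else is named, and a barrier is counted from the separated molecules. Set side by side, from the substituted carbon at nitrogen path to the substituted carbon at carbon path the barrier in electronic energy above the separated molecules at ωB97M-V/def2-TZVP//B3LYP-D3(BJ)/def2-SVP in the gas phase goes up by 2.4 kcal/mol, from 8.3 kcal/mol to 10.7 kcal/mol. On these barriers, the substituted carbon at nitrogen path is favoured over the substituted carbon at carbon path, of the paths computed.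

What sets the two transition states apart? Their place along the reaction is one question, and the transition state is early in both paths. The progress of the forming bonds is a second: the mean share of their change in bond order that the two forming bonds have made at the transition state of the substituted carbon at nitrogen path, 23%, and that at the transition state of the substituted carbon at carbon path, 26%, are about the same. Do the two forming bonds keep pace with each other on each path? The synchronicity at the transition state of the substituted carbon at nitrogen path, 0.79, is smaller than that at the transition state of the substituted carbon at carbon path, 0.94. Now the products. The reaction energy in electronic energy between the separate, relaxed molecules of the two sides at ωB97M-V/def2-TZVP//B3LYP-D3(BJ)/def2-SVP in the gas phase on the substituted carbon at carbon path, -65.5 kcal/mol, is higher than that on the substituted carbon at nitrogen path, -69.1 kcal/mol. A second pair of computed barriers stands beside the first: the barrier in electronic energy above the separated molecules at B3LYP-D3(BJ)/def2-SVP in the gas phase on the substituted carbon at carbon path, 7.4 kcal/mol, is higher than that on the substituted carbon at nitrogen path, 4.5 kcal/mol.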